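`N[C:4](O)=[O:3].[H]/N=[N:1]\[CH2:2]C`

The forecaster's first thought on seeing the two molecules was a ring. The forecaster pictured N1, C2, O3 and C4 closing a four-membered cycle at the transition state. I write the reaction down before I go on: `N[C:4](O)=[O:3].[H]/N=[N:1]\[CH2:2]C>>[H]/N=[N:1]\[C:4](N)(O)[O:3][CH2:2]C`.

I read the drawn structures for myself. The reactants are `N[C:4](O)=[O:3]` and `[H]/N=[N:1]\[CH2:2]C`. The product is one molecule, `[H]/N=[N:1]\[C:4](N)(O)[O:3][CH2:2]C`. In the reactant, C2 is the methylene carbon of an ethyl group and it sits on N1. In the product, that same carbon sits on O3. So three bonds differ between the two sides. N1-C4 forms. C2-O3 forms. C2-N1 breaks. C4 carries an amino group and a hydroxyl group on both sides. N1 keeps its double bond to the other nitrogen on both sides. That much I commit to.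

Now the forecaster's reasoning, step by step. The forecaster reasoned that handing a saturated carbon between two atoms inside a four-center arrangement should be costly, since the carbon would have to bind to both partners with poor overlap. It reasoned that the azo nitrogen would be only a weak nucleophile. It thought that the amino and hydroxyl groups would donate into the carbonyl group and should make C4 a poorer target for addition. The forecaster concluded that nothing in the groups would ease the step, so a very high barrier was to be expected.

On the look of the transition state, the forecaster argued that the two donor groups should stabilise the reactant side and that the product would lie above the reactants. The forecaster inferred that the transition state should therefore be late. It pictured the bond from N1 to C4 as close to formed. It expected the bond from C2 to O3 to be advanced but still long, and it expected the ethyl transfer to be the most difficult component.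

That is the forecast. Now I turn to the calculation.

The RGD1 data set gives the saddle point and the energies: electronic energies at B3LYP-D3/TZVP in the gas phase, each side as the set optimised it, each molecule on its own. Ours, on the set's geometries, are the bond orders (Wiberg, IAO basis) and the IAO charges, at B3LYP-D3(BJ)/def2-SVP. The set assigned the saddle point to this reaction with a trained classifier, and it reports no path followed from it at a DFT level.

I take the geometry of the four-membered ring next. The saddle point shows N1-C4 at 1.61 Å and C2-O3 at 2.21 Å and C2-N1 at 2.24 Å at the transition state. Next I ask how strong these contacts are. On the two forming bonds: the bond order of N1-C4 at the transition state, 0.72, is larger than that of C2-O3, 0.34. For the breaking bond the calculation gives a C2-N1 bond order of 0.35 at the transition state. The carbonyl bond inside the ring comes with a C4-O3 bond order of 1.23.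

How far has each bond come? On the forming pair: N1-C4 has made 78% of its change in bond order, and C2-O3 has made 37% of its change in bond order. On the breaking bond: C2-N1 has made 65% of its change in bond order. Over the set: on average the three forming and breaking bonds stand at 60% of their change in bond order. The calculation also gives a synchronicity of 0.81 at the transition state.

I look at the charges on the carbonyl atoms. The calculation puts 0.54 e on C4 at the transition state and -0.54 e on O3.

Now the energies. How high is the saddle point? The calculation gives a barrier of 65.0 kcal/mol above the separate reactants. For the two sides it gives a 9.8 kcal/mol reaction energy. The way back has a 55.2 kcal/mol reverse barrier above the product.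

I go through the verdicts one at a time. On the height: the blind forecast of 63.0 kcal/mol for the barrier came out 2.0 kcal/mol too low, which counts as a hit. On the nitrogen-carbon distance: the blind forecast of 1.75 Å for N1-C4 at the transition state came out 0.14 Å too long, which counts as a hit. On the carbon-oxygen distance: the forecast of 2.05 Å for C2-O3 came out 0.16 Å too short. On the position of the saddle point: the blind forecast that the transition state would be late does not hold: this is a central transition state.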